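`CCOC(=O)[C:6]#[CH:7].C[S:4][OH:5]`

On the alkyne the ethyl ester group sits directly on C6, and C7 at the other end carries one hydrogen; on the sulfenic acid a methyl group sits on S4, and O5 carries H5. The reaction as drawn is `CCOC(=O)[C:6]#[CH:7].C[S:4][OH:5]>>CCOC(=O)/[CH:6]=[CH:7]/[S@@:4](C)=[O:5]`. The step drawn here, read from left to right, is a syn addition of a sulfenic acid to an alkyne over five centres, giving the vinyl sulfoxide. Two bonds form, C6-H5 and C7-S4, and O5-H5 breaks. H5 passes from O5 to C6, the carbon that bears the ester group, and S4 gains C7 as a new partner. C6-C7, a triple bond in the alkyne, is a double bond in the product. Each of these two carbons now carries one hydrogen: the former H5 on C6 and the original hydrogen on C7. As drawn, the ester group and S4 stand on opposite sides of the double bond, which puts H5 and S4 on the same side. The sulfur-oxygen link, single in the acid, is drawn double in the product, and O5 carries no hydrogen there. S4 now bears three groups, the methyl group, O5 and C7, and is drawn as a stereocentre with one configuration. A solvent model enters by single points alone, on the geometries optimised in the gas phase; every barrier is taken from the separated molecules; one level serves throughout, B3LYP-D3(BJ)/def2-SVP, and the energies are electronic. In the gas phase this step's barrier is 3.4 kcal/mol; in a conductor-like polarizable continuum model of toluene it is 4.3 kcal/mol, and the shift is +0.9 kcal/mol. In the class as counted, 338 steps, the shifts centre on a median of +1.8 kcal/mol, with eight of ten inside +1.4 kcal/mol to +2.1 kcal/mol; this step, itself counted, lies below that span. As for a further step of this class, the estimate of the barrier in the conductor-like model of toluene is the value in the gas phase plus 1.8 kcal/mol; that estimate has a margin of 0.4 kcal/mol, the span's greatest distance from the median; that margin is on the change of medium alone. Carried out on this step, the rule gives 3.4 kcal/mol plus 1.8 kcal/mol, that is 5.2 kcal/mol, and the calculation in the conductor-like model of toluene has 4.3 kcal/mol; the gap, 0.9 kcal/mol, lies outside the margin; with nothing added the gap would be the same, 0.9 kcal/mol.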